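I look at the drawn structures: `c1c(c2n(c(=O)[nH]1)ccn2)C1C[CH2:8]CC=1.c12C(=O)[N:6]([O:3])C(=O)c2cccc1>>C1C=C(c2c[nH]c(n3c2ncc3)=O)C[CH:8]1.c12ccccc2C([N:6]([OH:3])C1=O)=O`. On the left stand the substrate and the phthalimide oxyl. The substrate carries a five-membered carbon ring on its bicyclic core. The phthalimide oxyl has its radical oxygen O3 on N6. H8 sits on C8, a ring carbon of the substrate. On the right, the former H8 sits on O3. So C8-H8 breaks and H8-O3 forms. I commit to that much.

This is a hydrogen atom transfer to the phthalimide N-oxyl radical.

Now the forecast, with no number in hand. The forecaster was shown the drawings, the changing bonds, the method and the questions, and no number. The forecaster reasoned that C8 would be the homoallylic position of the ring. It expected a radical at C8 to get no conjugation from the alkene or the heteroaromatic system. The forecaster judged that this would be a plain secondary radical. The forecaster thought the breaking bond would be a strong one. It reasoned that the new oxygen-hydrogen bond would be relatively weak. The electrophilic oxyl should give some polar help, but the forecaster judged that C8 had no donor attached. The partners should lose part of their attraction at the saddle point. The step should be uphill, so the forecaster reasoned that H8 would stand past the midpoint toward O3. The forecaster pictured C8-H8 stretched beyond its normal length.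

I turn to the calculation. The energies and structures come from a neural network potential named OrbMol v2. The potential stands in for ωB97M-V/def2-TZVPD. Electronic energies were corrected by a small network taught on like steps at the potential's target DFT level. Values are gas-phase electronic energy, counted from the partners' complex.

How high is the climb? I read a barrier of 24.8 kcal/mol; the blind guess of 19.0 kcal/mol for the barrier ended up 5.8 kcal/mol too low. The two sides of the step differ by a reaction energy of 15.1 kcal/mol between the two end minima, with the products together as one complex. The barrier is counted from one conformer and arrangement of the partners, and a lower one may exist.

Now the geometry, with the oxyl's own bond to begin. The optimised structures have N6-O3 of length 1.25 Å at the path's reactant end, N6-O3 measuring 1.33 Å in the transition structure and N6-O3 measuring 1.36 Å at the path's end.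

I go on to the breaking bond. The computed structures show C8-H8 at 1.09 Å at the start of the path and C8-H8 measuring 1.31 Å at the saddle. The forecast of 1.33 Å for C8-H8 turned out 0.02 Å too long.

One bond remains, the one that forms. The computed product has H8-O3 of length 0.98 Å at the end of the path, set beside an H8-O3 length of 1.22 Å at the saddle. The forecast of 1.19 Å for H8-O3 lay 0.03 Å too short. Zero-point energy is left out of the electronic energies, and a hydrogen moves in this step.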